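`N#Cc1ccc([C:4]([C:9]2=[C:1]([CH3:6])CCC2)=[O:7])cc1>>N#Cc1ccc(/[C:4](=[C:9]2\CCC[C:1]2=[CH2:6])[OH:7])cc1`

`CC(C)[C:4]([C:9]1=[C:1]([CH3:6])CCC1)=[O:7]>>CC(C)/[C:4](=[C:9]1\CCC[C:1]1=[CH2:6])[OH:7]`

The two reactions drawn here belong to one class: read from left to right, each is a [1,5] sigmatropic shift of hydrogen from a methyl group, cis to the carbonyl group, to the oxygen of an enone or enal, giving a dienol.

Both reactions share the same core: a five-membered carbon ring with one double bond in it, a methyl group on one carbon of that double bond and a ketone on the other. C1 and C9 are the two carbons of the ring double bond, C6 is the methyl carbon on C1, C4 is the carbonyl carbon on C9, and O7 is the carbonyl oxygen. In both reactions H6, a hydrogen of the methyl group, is the atom that changes partners: H6-C6 breaks and H6-O7 forms. In the same step, C6-C1 rises to a double bond, C9-C4 rises to a double bond, C1-C9 drops to a single bond and C4-O7 drops to a single bond.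

The one group that is changed is the second substituent on C4. In the 4-cyanophenyl member it is a benzene ring with a cyano group opposite the point of attachment, and in the isopropyl member it is an isopropyl group. The group sits directly on C4, which is bonded to O7, the atom that gains H6. Each product has a hydroxyl group on C4 and two double bonds that each have one end on the ring, one at C9 and one at C1, with C6 as a methylene end.

Which barrier is the lower is said only for gaps over 1.0 kcal/mol; one set of geometries, from B3LYP-D3(BJ)/def2-SVP, serves both kinds of energy, and the harmonic frequencies come from there too; every barrier below is computed at B3LYP-D3(BJ)/def2-SVP in the gas phase; both members' barriers are counted from the reactant at its lowest located minimum; zero-point-corrected means that the zero-point energy of the harmonic vibrations is added to the electronic energy.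

In electronic energy, the 4-cyanophenyl member has a barrier of 26.8 kcal/mol and the isopropyl member one of 29.2 kcal/mol; the 4-cyanophenyl member's is the lower by 2.4 kcal/mol.

In the zero-point-corrected energy the barrier is 24.1 kcal/mol for the 4-cyanophenyl member and 26.5 kcal/mol for the isopropyl member: the two lie 2.4 kcal/mol apart, and the 4-cyanophenyl member has the lower barrier.

The barriers move by -2.7 kcal/mol for the 4-cyanophenyl member and by -2.7 kcal/mol for the isopropyl member between electronic energy and the zero-point-corrected energy; the gap, the isopropyl member's barrier less the 4-cyanophenyl member's, stays at +2.4 kcal/mol: unchanged to the tenth.

Over 93 counted pairs, made of 86 reactions of this class, the same change of the kind of energy moves a barrier by 2.6 kcal/mol in the median and a pair's gap by 0.1 kcal/mol, sizes without sign; eight of ten gaps move by 0.1 kcal/mol or less; the order that is called in electronic energy, in 36 pairs, stands in the zero-point-corrected energy in 34, is turned round in none and is too close to call in 2; this pair is among those counted.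

If a further pair of this class is in question, the gap in electronic energy stands for the gap in the zero-point-corrected energy, give or take 0.1 kcal/mol in eight cases of ten; a single barrier is another matter: its median move, 2.6 kcal/mol, is at least twice the gap's, 0.1 kcal/mol; these numbers are on the change of the kind of energy alone, not on how true the harmonic treatment is.

This pair's gap moves by 0.0 kcal/mol, within the allowance of 0.1 kcal/mol; and the order stands: the lower barrier is the 4-cyanophenyl member's in electronic energy and in the zero-point-corrected energy.

How often such an estimate holds was counted on some computed cases of the class; for further cases it may hold less often.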